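`CC(C)C[S@@:8](=O)[O:1][CH2:6][CH:7]=[C:3](C)C`

Reading the drawing, S8 carries an isobutyl group and a terminal oxygen, C3 carries two methyl groups, and C6 is a methylene carbon bound to O1: `CC(C)C[S@@:8](=O)[O:1][CH2:6][CH:7]=[C:3](C)C>>CC(C)C[S:8](=O)([C:3](C)(C)[CH:7]=[CH2:6])=[O:1]`.

As drawn, from left to right, this step is a [2,3] rearrangement of an allyl sulfinate to an allyl sulfone.

In the reactant, O1 bridges S8 and C6. C7 is a vinylic carbon with one hydrogen, standing between C6 and C3, and the double bond runs between C3 and C7. S8 is drawn with a defined configuration and has three substituents: the isobutyl group, the terminal oxygen and O1. C3 is the alkene end with no hydrogen.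

The C6-O1 bond breaks and C3-S8 forms. At the saddle point the reacting atoms form a ring of five atoms. C3-C7 drops to a single bond, C7-C6 rises to a double bond, and O1-S8 rises to a double bond. The product is a sulfone: S8 now bears two doubly bonded oxygens, and C3 is a quaternary carbon with S8, two methyl groups and a vinyl group on it, C6 being the vinyl group's terminal methylene.

Counted from the reactant at its lowest located minimum: electronic energies, gas phase, geometries from B3LYP-D3(BJ)/def2-SVP throughout. -1.8 kcal/mol: by so much this step's barrier moves from B3LYP/def2-SVP, 34.0 kcal/mol, to B3LYP-D3(BJ)/def2-SVP, 32.2 kcal/mol. The median move among 98 steps of its class computed alike is -1.2 kcal/mol; eight of ten of those steps lie between -2.2 kcal/mol and +0.3 kcal/mol: this step lies inside that span. A median move of -1.2 kcal/mol is less than the scatter around it: the allowance counts for more than the median; the class's median added to the barrier at B3LYP/def2-SVP estimates the barrier at B3LYP-D3(BJ)/def2-SVP for a next step computed alike, 1.5 kcal/mol being the allowance: among the steps counted the allowance covered eight of ten or more. By themselves this step's two barriers differ by 1.8 kcal/mol; the median puts the sum at 32.8 kcal/mol, a distance of 0.6 kcal/mol: within the allowance. The 98 steps counted do not include this step.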